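Right, start with the bonds that have to change in `Clc1cccc([C:4]#[CH:6])c1.C1CO[BH:7]O1>>Clc1cccc([C:4](=[CH2:6])[B:7]2OCCO2)c1`: C4-B7 forms, C6-H7 forms, and B7-H7 breaks. Count them: two bonds made, one lost. Between C4 and C6 the drawing goes from a triple bond to a double bond. The step drawn here, read from left to right, is a hydroboration of an alkyne by a free monomeric borane, boron and hydrogen adding to one side over four centres.

Now read the partners. The alkyne `[CH:6]#[C:4]c1cccc(Cl)c1` has C6 at its open end, carrying one hydrogen, and C4 attached to the ring that bears the chlorine. The borane `[BH:7]1OCCO1` is a five-membered ring of boron, two oxygens and two carbons, with a hydrogen on the boron. In the product `[CH2:6]=[C:4]([B:7]1OCCO1)c1cccc(Cl)c1`, boron has ended up on C4, the carbon that bears the aryl ring, and C6 has become a methylene end with the former H7 on it.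

What stands between these two ends? How high is the saddle point, and what do you mean when you say "the barrier"? One saddle point can carry several numbers, all correct, and you have to say which one you are quoting.

Begin with the convention: the level is ωB97M-V/def2-TZVP//B3LYP-D3(BJ)/def2-SVP in the gas phase, the energies are given in electronic energy and a barrier is counted from the separated molecules, unless something else is named. For this saddle point the calculation finds a 34.2 kcal/mol barrier in electronic energy above the separated molecules at ωB97M-V/def2-TZVP//B3LYP-D3(BJ)/def2-SVP in the gas phase.

Now keep the geometries exactly as they are and change the method for the energy alone. What happens to the number? The barrier in electronic energy above the separated molecules in the gas phase, always with the saddle point and the minima on both sides as optimised at B3LYP-D3(BJ)/def2-SVP, comes to 30.7 kcal/mol at B3LYP-D3(BJ)/def2-SVP, 34.9 kcal/mol at M06-2X/def2-TZVP, 29.3 kcal/mol at PBE0-D3(BJ)/def2-TZVP and 34.2 kcal/mol at ωB97M-V/def2-TZVP.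

Which way do the other two move against the method that produced the geometries? With B3LYP-D3(BJ)/def2-SVP as the reference, M06-2X/def2-TZVP//B3LYP-D3(BJ)/def2-SVP gives a barrier, counted from the separated molecules, that is 4.2 kcal/mol higher, in electronic energy in the gas phase. And the remaining one? With B3LYP-D3(BJ)/def2-SVP as the reference, PBE0-D3(BJ)/def2-TZVP//B3LYP-D3(BJ)/def2-SVP gives a barrier, counted from the separated molecules, that is 1.4 kcal/mol lower, in electronic energy in the gas phase.

Where does the step lead?

The calculation reports a reaction energy of -43.7 kcal/mol in electronic energy between the minima at the two ends of the path at B3LYP-D3(BJ)/def2-SVP in the gas phase.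

The step has a reaction energy of -42.8 kcal/mol in electronic energy between the minima at the two ends of the path at ωB97M-V/def2-TZVP//B3LYP-D3(BJ)/def2-SVP in the gas phase.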